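`C[Si](C)(C)[C:4](=[CH2:8])[CH2:7][O:1][C:5](C(F)(F)F)=[NH:6]`

Read as drawn, with a trimethylsilyl group on C4 and a trifluoromethyl group on C5, the reaction is `C[Si](C)(C)[C:4](=[CH2:8])[CH2:7][O:1][C:5](C(F)(F)F)=[NH:6]>>C[Si](C)(C)[C:4]([CH2:8][NH:6][C:5](C(F)(F)F)=[O:1])=[CH2:7]`. The step drawn here, read from left to right, is a [3,3]-sigmatropic rearrangement of an allylic imidate to an amide (the Overman type). The reactant is an allylic imidate: C4 bears the silicon atom, a double bond to the methylene carbon C8 and a single bond to the methylene carbon C7. C7 is bonded to O1, and O1 to C5, which holds a double bond to N6, a nitrogen bearing one hydrogen. The product is an amide, with N6 between C5 and C8 and a terminal methylene at C7. N6-C8 forms and O1-C7 breaks. C5-O1 rises to a double bond, and N6-C5 drops to a single bond. C7-C4 rises to a double bond, and C4-C8 drops to a single bond. At the saddle point the reacting atoms form a ring of six atoms, in a chair shape. The geometries are those optimised in the gas phase, and a solvent model enters by single-point energies on them; every barrier is taken from the reactant at its lowest located minimum; one level serves throughout, B3LYP-D3(BJ)/def2-SVP, and the energies are electronic. For this step a barrier of 29.5 kcal/mol in the gas phase stands beside one of 29.6 kcal/mol in a conductor-like polarizable continuum model of acetonitrile, a shift of +0.1 kcal/mol with the change of medium. Among the steps counted for the class, 395 in all, this change of medium moves the barrier by -1.9 kcal/mol in the median; -3.3 kcal/mol to -0.4 kcal/mol covers eight of ten steps; this step belongs to those counted and lies above that span. Turning to a further step of this class, take 1.9 kcal/mol off the value in the gas phase, and the result estimates that step's barrier in the conductor-like model of acetonitrile, plus or minus 1.5 kcal/mol, the span's greatest distance from the median; the margin is on the shift alone, not on how true the continuum model is; more than half of the median shift is margin here (1.5 kcal/mol of 1.9 kcal/mol): the direction carries to a further step, the size much less so. This step's barrier by the rule is 29.5 kcal/mol less 1.9 kcal/mol, which is 27.6 kcal/mol; computed in the conductor-like model of acetonitrile, the barrier is 29.6 kcal/mol, a distance of 2.0 kcal/mol, outside the margin; with nothing taken off the gap would be 0.1 kcal/mol: on this step the rule does worse than leaving the barrier as it is.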